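Chlorine stands on two of the reacting carbons in `Cl[C:1]#[N+:9][O-:7].O=C1C=CC(=O)[CH:4]=[C:5]1Cl>>O=C1C=CC(=O)[C@H:4]2[O:7][N:9]=[C:1](Cl)[C@@:5]12Cl`: on C1 of the nitrile oxide and on C5 of the quinone. C1 carries that chlorine and a triple bond to N9. N9 bears a formal positive charge, and O7, bonded to N9, bears a formal negative one, so the nitrile oxide is a chain of four heavy atoms with C1 and O7 on either side of N9. On the quinone, C4 and C5 are the two carbons of one ring double bond. Each is attached to a carbonyl carbon; C4 also bears a hydrogen, and C5 bears the chlorine. The other ring double bond and both carbonyl groups are drawn unchanged in the product, and the six-membered carbon ring stays intact.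

The product shows how the partners are joined. C1 is bonded to C5 and O7 to C4, so the two carbons that carry chlorine end up as direct neighbours, and the carbon with the hydrogen takes the oxygen. Two bonds form, C1-C5 and O7-C4, and none breaks. C5-C4 drops to a single bond, and the triple bond C1-N9 drops to a double bond. The formal charges on N9 and O7 are gone from the product. C5 now has bonds to chlorine and three carbons, C4 keeps its hydrogen, and both are stereocentres as drawn. A new ring closes through O7, N9, C1, C5 and C4 and shares the C5-C4 bond with the quinone ring. At the saddle point the reacting atoms form a ring of five atoms.

Energies are electronic, at B3LYP-D3(BJ)/def2-SVP; the barrier is counted from the complex of the two partners; each number in a solvent rests on single points at the gas-phase geometries and is set against the gas phase; 0.5 kcal/mol or less counts as about the same. The calculation finds for this step a barrier of 12.5 kcal/mol in the gas phase. In acetonitrile the conductor-like model raises the barrier by 0.4 kcal/mol and SMD raises it by 0.1 kcal/mol: both count as about the same as in the gas phase. In toluene the conductor-like model raises the barrier by 0.2 kcal/mol and SMD raises it by 0.3 kcal/mol: both count as about the same as in the gas phase. Acetonitrile and toluene leave the barrier about where the other does, 0.2 kcal/mol apart, both in the conductor-like model. The charges are IAO charges. The labelled atoms are C1, N9 and O7 of the nitrile oxide and C4 and C5 of the quinone double bond; at them C1-C5 and O7-C4 form, C5-C4 drops to a single bond and C1-N9 drops to a double bond. Signs aside, the labelled atoms bear 0.26 e less charge at the transition state than at the reactant end of the path. Take 100 steps computed alike whose labelled atoms bear over 0.10 e less charge, signs aside, at the transition state: acetonitrile in the conductor-like model lowers the barrier in 30 of them, leaves it about the same in 35 and raises it in 35; this step is among the 35 with about the same barrier; in SMD acetonitrile leaves this step's barrier about the same.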